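What could the forecaster see, and what could it not? The drawing is open to view: `C=[N:5][C:7](=O)[NH:2][C:3](=C)C>>C=[N:5][C:3](=C)C.O=[C:7]=[NH:2]`. On the left, C7 carries the oxygen and is joined to both N2 and N5. N5 is doubly bound to a methylene end, and C3, on N2, bears a methyl group and a methylene end. On the right, C3 is joined to N5, and N2, C7 and the oxygen have left as a small fragment of their own. So C3-N5 forms, N2-C3 breaks, C7-N5 breaks and N2-C7 rises to a double bond. At the transition state the reacting atoms form a ring of four atoms: N5, C7, N2 and C3. The drawing holds no distance, no charge and no energy.

The forecaster pictured C3 moving from N2 to N5 with C7-N5 being cut in the same step. It reasoned that C3 would have to bond to both nitrogens at angles far from ideal. It also argued that the lone pair on N5 would point poorly at C3. Some relief was expected from the second carbon-nitrogen pi bond growing in the departing fragment. The forecaster thought that the methyl and methylene groups on C3 would help a partly cationic centre during the hop. The forecaster judged that one bond forming and two breaking in such a ring would outweigh that relief. It guessed a single figure for the barrier. The forecaster expected a long forming C3-N5 distance and a stretched C7-N5 bond at the transition state. It reasoned that both partial bonds would lie roughly midway between their reactant and product values, so the transition state should be central.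

What has to be known first is the height of the climb, and the terms of that question need fixing. Energies are given in electronic energy at ωB97M-V/def2-TZVP//B3LYP-D3(BJ)/def2-SVP in the gas phase, unless something else is named, and a barrier is counted from the minimum at the reactant end of the path. Does the answer hang on the method? On the geometries optimised at B3LYP-D3(BJ)/def2-SVP, the saddle point's and those of the minima on both sides, the barrier in electronic energy above the minimum at the reactant end of the path in the gas phase comes to 63.4 kcal/mol at B3LYP-D3(BJ)/def2-SVP, 64.2 kcal/mol at M06-2X/def2-TZVP and 62.9 kcal/mol at ωB97M-V/def2-TZVP. The blind forecast of 45.0 kcal/mol for the barrier in electronic energy above the minimum at the reactant end of the path at ωB97M-V/def2-TZVP//B3LYP-D3(BJ)/def2-SVP in the gas phase came out 17.9 kcal/mol too low.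

And what separates the two ends of the path? For the whole step the calculation has a reaction energy of 9.2 kcal/mol in electronic energy between the minima at the two ends of the path at ωB97M-V/def2-TZVP//B3LYP-D3(BJ)/def2-SVP in the gas phase.

Now the geometry, one bond at a time. The bond being made ends at a C3-N5 distance of 1.41 Å at the product end of the path, and the saddle point has a C3-N5 distance of 1.64 Å at the transition state. The forecast of 2.05 Å for C3-N5 came out 0.41 Å too long.

What of the bond from N5 to C7? The path opens with a C7-N5 distance of 1.43 Å at the reactant end of the path, and the saddle point has a C7-N5 distance of 1.49 Å at the transition state. The forecast of 1.85 Å for C7-N5 came out 0.36 Å too long.

The third changing distance still needs a value. The path opens with an N2-C3 distance of 1.41 Å at the reactant end of the path, and the optimised saddle point has an N2-C3 distance of 1.78 Å at the transition state.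

Distances leave open how much bonding remains in each link, and that calls for another measure. The charges are IAO charges and the bond orders are of Wiberg's kind, in the IAO basis, at B3LYP-D3(BJ)/def2-SVP. The saddle point carries a C3-N5 bond order of 0.69 at the transition state, an N2-C3 bond order of 0.55 and a C7-N5 bond order of 0.84. Beside these stands an N2-C7 bond order of 1.35.

Where does the charge on the two nitrogens go? N5 carries -0.32 e on N5 at the reactant end of the path and -0.07 e on N5 at the transition state. For N2 the pair is -0.28 e on N2 at the reactant end of the path and -0.43 e on N2 at the transition state.

How far has each bond come by the saddle point? C3-N5 has covered 64% of the way to its product bond order, and N2-C3 has covered 49% of the way to its product bond order. C7-N5 has covered 15% of the way to its product bond order. That leaves C7-N5 short of the roughly midway position that the forecaster expected for it.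

Is anything hidden between the two ends? The path runs in two stages through a single transition state, with no minimum between them.

One last measure is needed for the step as a whole. On average the three forming and breaking bonds stand at 43% of their change in bond order at the transition state, and the calculation assigns a synchronicity of 0.68 at the transition state. The blind forecast that the transition state would be central holds: this is a central transition state.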